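The two reactions differ in one group: the diene is `[CH2:2]=[CH:1][C:9](=[CH2:3])C=O`, with a formyl group on C9, in one member and `C=CC(=C)F`, with a fluoro group on the same atom, in the other. The partner is `O=CCc1ccoc1` in both. As drawn, the formyl member runs `O=C[C:9]([CH:1]=[CH2:2])=[CH2:3].c1cc(C[CH:5]=[O:4])co1>>O=C[C:9]1=[CH:1][CH2:2][O:4][C@H:5](Cc2ccoc2)[CH2:3]1` and the fluoro member `F[C:9]([CH:1]=[CH2:2])=[CH2:3].c1cc(C[CH:5]=[O:4])co1>>F[C:9]1=[CH:1][CH2:2][O:4][C@@H:5](Cc2ccoc2)[CH2:3]1`. Two bonds form, C3-C5 and C2-O4, and the product ring holds six atoms: C9, C1, C2, O4, C5 and C3. C5-O4 drops to a single bond, C1-C2 drops to a single bond, C3-C9 drops to a single bond, and C9-C1 rises to a double bond. The varied group stands on an atom that forms neither of the new bonds. C9 is bonded to C3, one end of C3-C5, and to C1, which carries C2, one end of C2-O4. What does this one change do to the barrier, and what differs between the two transition states?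

For the energies that answer this, energies are given in electronic energy at ωB97M-V/def2-TZVP//B3LYP-D3(BJ)/def2-SVP in the gas phase and a barrier is counted from the separated molecules, unless something else is named. In the calculation, from the fluoro member to the formyl member the barrier in electronic energy above the separated molecules at ωB97M-V/def2-TZVP//B3LYP-D3(BJ)/def2-SVP in the gas phase goes down by 1.4 kcal/mol, from 22.7 kcal/mol to 21.3 kcal/mol. A second pair of barriers stands beside these: the barrier in electronic energy above the separated molecules at B3LYP-D3(BJ)/def2-SVP in the gas phase for the fluoro member, 16.7 kcal/mol, is higher than that for the formyl member, 14.8 kcal/mol.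

Now the transition states themselves. Here by bond order is meant the Wiberg bond order in the IAO basis, by charge the IAO charge, at B3LYP-D3(BJ)/def2-SVP. C3-C5 reaches from C3, next to C9, to the carbonyl carbon; C2-O4 reaches from the other end of the diene to the carbonyl oxygen. How far has each come in each member? The two members are about the same in the share of its change in bond order that C3-C5 has made, the share of its change in bond order that C2-O4 has made, the charge on C2, the charge on C5 and the charge on O4, all at the transition state. The place of the saddle point on the path comes next: the transition state is central in both members. Taking the new bonds against each other, at the transition state of the formyl member, C3-C5 is further along than C2-O4. Where does the step end? At the end of the step, the reaction energy in electronic energy between the separate, relaxed molecules of the two sides at ωB97M-V/def2-TZVP//B3LYP-D3(BJ)/def2-SVP in the gas phase for the fluoro member, -27.8 kcal/mol, is higher than that for the formyl member, -31.2 kcal/mol.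

One reacting atom is still open: C3, next to the varied group. The calculation finds that the charge on C3 at the transition state of the fluoro member, -0.34 e, is more negative than that at the transition state of the formyl member, -0.26 e. Does the charge on C3 go along with the barrier in this pair?

In this pair the lower barrier in electronic energy above the separated molecules at ωB97M-V/def2-TZVP//B3LYP-D3(BJ)/def2-SVP in the gas phase goes with the less negative charge on C3 at the transition state.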